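In `C[n:3]1[n:9][n:8][c:7](-c2ccccc2-c2cc(F)cc(F)c2)[n:1]1>>C[N-:3][N+:1]#[C:7]c1ccccc1-c1cc(F)cc(F)c1.[N:9]#[N:8]`, a methyl group sits on N3 and a biaryl sits on C7. The ring of the reactant has five atoms, four of them nitrogen. N3 lies between N1 and N9, and C7 lies between N1 and N8. The phenyl ring on C7 carries a second phenyl ring at its ortho position, and that outer ring bears two fluorine atoms. As drawn, C7-N8 and N3-N9 break. N8 and N9 leave as dinitrogen, and N3, N1 and C7 remain as a chain with the methyl group at one end and the biaryl at the other. The step drawn here, read from left to right, is a loss of dinitrogen from a 2,5-disubstituted tetrazole to a nitrile imine.

From the structures one would expect a demanding step. The forecaster reasoned that breaking two ring bonds and giving up the delocalization of the ring would cost a great deal. The biaryl should offer the transition state a small stabilization through conjugation. The outer ring was thought to have little direct effect. The methyl group should help the negatively charged end only weakly. For the reaction energy, dinitrogen should count in the step's favour, but the nitrile imine should count against it as a high-energy dipole. The forecaster argued that the loss of the ring would weigh against the step too. The forecaster concluded that the step should be uphill in electronic energy.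

What follows is electronic energy at ωB97M-V/def2-TZVP on geometries from B3LYP-D3(BJ)/def2-SVP in the gas phase wherever nothing else is named, with each barrier counted from the reactant at its lowest located minimum. Ring opening at the saddle point requires a barrier in electronic energy above the reactant at its lowest located minimum at ωB97M-V/def2-TZVP//B3LYP-D3(BJ)/def2-SVP in the gas phase that comes to 50.6 kcal/mol. Concerning the height of this saddle point, the blind forecast of 43.0 kcal/mol for the barrier in electronic energy above the reactant at its lowest located minimum at ωB97M-V/def2-TZVP//B3LYP-D3(BJ)/def2-SVP in the gas phase was 7.6 kcal/mol too low.

Each further kind of energy gives the same saddle point its own number. Zero-point energy comes first and gives a barrier in electronic energy with zero-point energy above the reactant at its lowest located minimum at ωB97M-V/def2-TZVP//B3LYP-D3(BJ)/def2-SVP in the gas phase that comes to 47.0 kcal/mol. The enthalpy scale shows a barrier in enthalpy above the reactant at its lowest located minimum at ωB97M-V/def2-TZVP//B3LYP-D3(BJ)/def2-SVP in the gas phase that comes to 47.6 kcal/mol. Free energy comes next, with a barrier in free energy (harmonic, 1 atm) above the reactant at its lowest located minimum at ωB97M-V/def2-TZVP//B3LYP-D3(BJ)/def2-SVP in the gas phase that comes to 45.9 kcal/mol. The low modes then bring a barrier in free energy (low modes after Grimme, 1 atm) above the reactant at its lowest located minimum at ωB97M-V/def2-TZVP//B3LYP-D3(BJ)/def2-SVP in the gas phase that comes to 46.2 kcal/mol. A standard state names the pressure or concentration at which each species is taken to be present when its free energy is quoted. The change of standard state brings a barrier in free energy (harmonic, 1 M) above the reactant at its lowest located minimum at ωB97M-V/def2-TZVP//B3LYP-D3(BJ)/def2-SVP in the gas phase that comes to 45.9 kcal/mol and then a barrier in free energy (low modes after Grimme, 1 M) above the reactant at its lowest located minimum at ωB97M-V/def2-TZVP//B3LYP-D3(BJ)/def2-SVP in the gas phase that comes to 46.2 kcal/mol.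

Now to where the step leads. The step has a 21.0 kcal/mol reaction energy in electronic energy between the minima at the two ends of the path at B3LYP-D3(BJ)/def2-SVP in the gas phase. It also has a 23.8 kcal/mol reaction energy in electronic energy between the minima at the two ends of the path at ωB97M-V/def2-TZVP//B3LYP-D3(BJ)/def2-SVP in the gas phase. Separation brings a 25.5 kcal/mol reaction energy in electronic energy between the separate, relaxed molecules of the two sides at ωB97M-V/def2-TZVP//B3LYP-D3(BJ)/def2-SVP in the gas phase. The blind forecast of 22.0 kcal/mol for the reaction energy in electronic energy between the separate, relaxed molecules of the two sides at ωB97M-V/def2-TZVP//B3LYP-D3(BJ)/def2-SVP in the gas phase was 3.5 kcal/mol too low.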